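Two bonds have to be made and one broken in `FC(F)C[C:5]#[CH:2].C1CO[BH:4]O1>>FC(F)C/[CH:5]=[CH:2]/[B:4]1OCCO1`: C2-B4 forms, C5-H4 forms, B4-H4 breaks. C2 and C5 are joined by a triple bond on the left and by a double bond on the right, with boron on C2 and the migrated hydrogen on C5. B4 stays in its five-membered ring.

The step drawn here, read from left to right, is a hydroboration of an alkyne by a free monomeric borane, boron and hydrogen adding to one side over four centres.

What has to be known for a barrier to mean anything? The level at which the structures were found, to start with: the saddle point and the minima on both sides were optimised at B3LYP-D3(BJ)/def2-SVP in the gas phase, and every other level here is a single point on those geometries. How high is the barrier at that level? And what does each of the other levels give for the same saddle point?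

From here on, energies are given in electronic energy at B3LYP-D3(BJ)/def2-SVP in the gas phase and a barrier is counted from the separated molecules, unless something else is named. The geometry's own level yields a 32.3 kcal/mol barrier at B3LYP-D3(BJ)/def2-SVP in the gas phase, in electronic energy, above the separated molecules. A barrier is a barrier at some level. The same structures now go to the others, one at a time. The opening single point returns a 39.3 kcal/mol barrier at B3LYP/6-31G(d)//B3LYP-D3(BJ)/def2-SVP in the gas phase, in electronic energy, above the separated molecules. Then comes a 37.2 kcal/mol barrier at B3LYP-D3(BJ)/def2-TZVP//B3LYP-D3(BJ)/def2-SVP in the gas phase, in electronic energy, above the separated molecules. The next single point delivers a 25.8 kcal/mol barrier at PBE0-D3(BJ)/def2-SVP//B3LYP-D3(BJ)/def2-SVP in the gas phase, in electronic energy, above the separated molecules. Two levels remain, and the first of them has a 35.0 kcal/mol barrier at M06-2X/6-311+G(d,p)//B3LYP-D3(BJ)/def2-SVP in the gas phase, in electronic energy, above the separated molecules. The remaining one has a 34.8 kcal/mol barrier at ωB97X-D/def2-TZVP//B3LYP-D3(BJ)/def2-SVP in the gas phase, in electronic energy, above the separated molecules.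

What does each level make of the reaction energy? The geometry's own level has a reaction energy of -53.1 kcal/mol at B3LYP-D3(BJ)/def2-SVP in the gas phase, in electronic energy, between the separate, relaxed molecules of the two sides. The opening single point has a reaction energy of -49.1 kcal/mol at B3LYP/6-31G(d)//B3LYP-D3(BJ)/def2-SVP in the gas phase, in electronic energy, between the separate, relaxed molecules of the two sides. Next stands a reaction energy of -48.9 kcal/mol at B3LYP-D3(BJ)/def2-TZVP//B3LYP-D3(BJ)/def2-SVP in the gas phase, in electronic energy, between the separate, relaxed molecules of the two sides. After it comes a reaction energy of -57.6 kcal/mol at PBE0-D3(BJ)/def2-SVP//B3LYP-D3(BJ)/def2-SVP in the gas phase, in electronic energy, between the separate, relaxed molecules of the two sides. The calculation then brings a reaction energy of -48.8 kcal/mol at M06-2X/6-311+G(d,p)//B3LYP-D3(BJ)/def2-SVP in the gas phase, in electronic energy, between the separate, relaxed molecules of the two sides. The series closes with a reaction energy of -50.8 kcal/mol at ωB97X-D/def2-TZVP//B3LYP-D3(BJ)/def2-SVP in the gas phase, in electronic energy, between the separate, relaxed molecules of the two sides.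

One question is left: level by level, how far does each barrier stand from the geometry's own number? For the opening single point, in electronic energy in the gas phase, the change from B3LYP-D3(BJ)/def2-SVP to B3LYP/6-31G(d)//B3LYP-D3(BJ)/def2-SVP raises the barrier, counted from the separated molecules, by 7.0 kcal/mol. For the second, in electronic energy in the gas phase, the change from B3LYP-D3(BJ)/def2-SVP to B3LYP-D3(BJ)/def2-TZVP//B3LYP-D3(BJ)/def2-SVP raises the barrier, counted from the separated molecules, by 4.9 kcal/mol. For the third, in electronic energy in the gas phase, the change from B3LYP-D3(BJ)/def2-SVP to PBE0-D3(BJ)/def2-SVP//B3LYP-D3(BJ)/def2-SVP lowers the barrier, counted from the separated molecules, by 6.5 kcal/mol. For the fourth, in electronic energy in the gas phase, the change from B3LYP-D3(BJ)/def2-SVP to M06-2X/6-311+G(d,p)//B3LYP-D3(BJ)/def2-SVP raises the barrier, counted from the separated molecules, by 2.7 kcal/mol. For the fifth, in electronic energy in the gas phase, the change from B3LYP-D3(BJ)/def2-SVP to ωB97X-D/def2-TZVP//B3LYP-D3(BJ)/def2-SVP raises the barrier, counted from the separated molecules, by 2.5 kcal/mol.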